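Student: When someone quotes the barrier for this cycloaddition, which number do they mean?

Tutor: Let us look at the structures before any number. The diene `[CH2:5]=[CH:6]/[CH:7]=[CH:8]/N(C)C` carries a dimethylamino group on C8, while its other end, C5, is a plain methylene. The alkene `C/[CH:2]=[CH:9]/C#N` has a methyl group on C2 and a cyano group on C9. Two bonds form, C5-C2 and C8-C9. C5-C6, C7-C8 and C2-C9 each drop to a single bond, and C6-C7 rises to a double bond. The product `C[C@H]1CC=C[C@H](N(C)C)[C@@H]1C#N` is a cyclohexene with the amino, cyano and methyl groups on neighbouring ring carbons. At the transition state the reacting atoms form a ring of six, in the endo arrangement.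

From the structures alone, the forecaster reasoned that the amino group pushes electron density toward C5 and that the cyano group leaves C2 as the electrophilic site. It reasoned that the new bonds pair just these atoms, so the barrier should lie below that of an unsubstituted pair. The forecaster thought that the methyl group on C2 would dampen this somewhat. For the reaction energy, the forecaster expected a strongly favourable trade of two pi bonds for two sigma bonds. That gain should be trimmed, it reasoned, by the conjugation that both partners would give up.

Now we need a convention: energies are given in electronic energy at ωB97M-V/def2-TZVP//B3LYP-D3(BJ)/def2-SVP in the gas phase, unless something else is named, and a barrier is counted from the separated molecules. For the saddle point the calculation finds a 16.7 kcal/mol barrier in electronic energy above the separated molecules at ωB97M-V/def2-TZVP//B3LYP-D3(BJ)/def2-SVP in the gas phase. On the height of the climb, the blind forecast of 12.0 kcal/mol for the barrier in electronic energy above the separated molecules at ωB97M-V/def2-TZVP//B3LYP-D3(BJ)/def2-SVP in the gas phase came out 4.7 kcal/mol too low. The whole step comes with a reaction energy of -35.7 kcal/mol in electronic energy between the separate, relaxed molecules of the two sides at ωB97M-V/def2-TZVP//B3LYP-D3(BJ)/def2-SVP in the gas phase. The blind forecast of -36.0 kcal/mol for the reaction energy in electronic energy between the separate, relaxed molecules of the two sides at ωB97M-V/def2-TZVP//B3LYP-D3(BJ)/def2-SVP in the gas phase came out 0.3 kcal/mol too low, which counts as a hit.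

Next, the starting point of the count. The two partners can meet in a complex before they react, and counting from there yields a 21.0 kcal/mol barrier in electronic energy above the complex of the two partners at ωB97M-V/def2-TZVP//B3LYP-D3(BJ)/def2-SVP in the gas phase. At the geometry's own level, counted from the complex of the two partners the barrier in electronic energy at B3LYP-D3(BJ)/def2-SVP in the gas phase is 6.5 kcal/mol higher than counted from the separated molecules. One caution: in a basis of this size each partner borrows the other's basis functions once the two are close, which lowers the complex and the transition state by a few kcal/mol against the separated molecules (basis-set superposition).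

Last, the level of theory, with the geometries left untouched: with the saddle point and the minima on both sides kept as optimised at B3LYP-D3(BJ)/def2-SVP, the barrier in electronic energy above the separated molecules in the gas phase comes to 9.4 kcal/mol at B3LYP-D3(BJ)/def2-SVP, 15.2 kcal/mol at M06-2X/def2-TZVP, 12.9 kcal/mol at ωB97X-D/def2-SVP, 16.2 kcal/mol at ωB97X-D/def2-TZVP and 16.7 kcal/mol at ωB97M-V/def2-TZVP. As shifts against the geometry's own level, set against B3LYP-D3(BJ)/def2-SVP, ωB97X-D/def2-SVP//B3LYP-D3(BJ)/def2-SVP raises the barrier, counted from the separated molecules, by 3.5 kcal/mol, both in electronic energy in the gas phase. With another functional, set against B3LYP-D3(BJ)/def2-SVP, M06-2X/def2-TZVP//B3LYP-D3(BJ)/def2-SVP raises the barrier, counted from the separated molecules, by 5.9 kcal/mol, both in electronic energy in the gas phase. And finally, set against B3LYP-D3(BJ)/def2-SVP, ωB97X-D/def2-TZVP//B3LYP-D3(BJ)/def2-SVP raises the barrier, counted from the separated molecules, by 6.9 kcal/mol, both in electronic energy in the gas phase.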